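The bonds that have to be made and broken can be read from the reaction as drawn, `C[N+:6]([CH-:7][C:1](F)=[CH2:5])=[CH2:9]>>C[N:6]1[CH:7]=[C:1](F)[CH2:5][CH2:9]1`. One new bond forms, C9-C5, between two carbons that share no bond in the reactant. C7-C1 rises to a double bond, while N6-C9 and C1-C5 each drop to a single bond. Nothing in the drawing is severed: N6 and C9 stay bonded, as do C1 and C5. As drawn, from left to right, this step is a 1,5-electrocyclisation of a C-vinyl azomethine ylide.

The reactant `C[N+:6]([CH-:7][C:1](F)=[CH2:5])=[CH2:9]` is an open chain of five heavy atoms, running C9, N6, C7, C1, C5, with two further groups attached to it. N6 bears a formal positive charge and carries a methyl group, the one substituent on nitrogen outside the chain. C7 bears a formal negative charge and one hydrogen, and it stands between N6 and C1. C1 carries the fluorine atom and is the inner carbon of the vinyl group, double-bonded to C5. C9 and C5 are the two methylene ends of the chain, each with two hydrogens and no other substituent. The fluorine thus stands on the carbon bonded to both C7 and C5.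

The product `C[N:6]1[CH:7]=[C:1](F)[CH2:5][CH2:9]1` is a neutral ring of five atoms: N6, C7, C1, C5 and C9. In it N6 has three single bonds, to the methyl group, to C7 and to C9. C7 and C1 share the one double bond of the ring, with the fluorine still on C1, and C5 and C9 are now adjacent methylene groups. The formal charges of the reactant are absent from the product. No hydrogen changes its atom: C7 has one hydrogen on both sides of the arrow, and C5 and C9 have two each. The methyl group and the fluorine stay attached throughout. Where on the path between these two structures does the saddle point of this step lie?

At B3LYP-D3(BJ)/def2-SVP in the gas phase: electronic energies, counted from the minimum at the reactant end of the path; a bond's progress is the share made of its change in Wiberg bond order between the path's two ends. The step has a barrier of 12.8 kcal/mol and a reaction energy of -31.9 kcal/mol. The saddle point in numbers: C9-C5 2.42 Å (bond order 0.44). The forming bond has come 34% of its way at the saddle point; the 95 steps of its class computed alike show a median of 31%, eight of ten between 30% and 33%: this step lies at the upper edge of that span, within a point of its end. Halved at the median of their reaction energies, -40.9 kcal/mol, these steps show a median of 31% at the saddle points of the more downhill half and of 32% in the other half: within a point of each other: in this class the two halves do not part; this step is of the less downhill half. Over 154 classes computed alike the classes' saddle points lie at a median of 26% in the most downhill third of the classes, by their median reaction energies (-108.0 kcal/mol to -35.0 kcal/mol), of 39% in the middle third and of 51% in the third at the uphill end (-10.0 kcal/mol to +38.3 kcal/mol); this step's class, at -40.9 kcal/mol, stands in the first third; for related steps textbooks know this direction, the more downhill the earlier the saddle point, as the Hammond postulate. Eight of ten or more of the steps of this step's class keep within 2 points of its median; allow for as much on a next step of the class.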